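We begin with the ring of atoms in which the bonds change, and for that we need the step on the board: `C[N:3]=[N+:4]=[N-:8].N#CC[CH:5]=[CH2:2]>>C[N:3]1[N:4]=[N:8][C@@H:5](CC#N)[CH2:2]1`. As drawn, from left to right, this step is a 1,3-dipolar cycloaddition of an azide to an alkene.

At the saddle point the reacting atoms form a ring of five atoms: N3, N4, N8, C5 and C2. Let us walk round it. N3 carries the methyl group, N8 is the terminal nitrogen of the azide, and N4 stands between them. C2 is the methylene end of the alkene, and C5 carries the side chain that ends in the cyano group. Two bonds form, N3-C2 and N8-C5. C2-C5 drops to a single bond. N3-N4 drops to a single bond as well. That much we can read from the drawing.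

What stays open is the height of the barrier. How high is it for this saddle point? How far does that number differ from level to level? And what reaction energy stands beside each barrier?

The calculation optimises the saddle point and the minima on both sides at B3LYP-D3(BJ)/def2-SVP, the geometry's own level. Every other level we name is a single point on those structures. Unless something else is named, an energy here is an electronic energy at B3LYP-D3(BJ)/def2-SVP in the gas phase and a barrier is counted from the separated molecules.

Our first entry on the board is a barrier of 11.1 kcal/mol above the separated molecules, in electronic energy at B3LYP-D3(BJ)/def2-SVP in the gas phase. On the same structures, the next entry is a barrier of 9.9 kcal/mol above the separated molecules, in electronic energy at B3LYP-D3(BJ)/6-31G(d)//B3LYP-D3(BJ)/def2-SVP in the gas phase. We keep the structures and write down a barrier of 18.2 kcal/mol above the separated molecules, in electronic energy at B3LYP/def2-SVP//B3LYP-D3(BJ)/def2-SVP in the gas phase. Beside that goes a barrier of 17.0 kcal/mol above the separated molecules, in electronic energy at B3LYP/6-31G(d)//B3LYP-D3(BJ)/def2-SVP in the gas phase. The last entry in the column is a barrier of 13.5 kcal/mol above the separated molecules, in electronic energy at M06-2X/6-31G(d)//B3LYP-D3(BJ)/def2-SVP in the gas phase.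

Now the other end of the path. Which reaction energy belongs to each level? We take the levels in the same order. The column opens with a reaction energy that comes to -29.8 kcal/mol between the separate, relaxed molecules of the two sides, in electronic energy at B3LYP-D3(BJ)/def2-SVP in the gas phase. Next comes a reaction energy that comes to -31.7 kcal/mol between the separate, relaxed molecules of the two sides, in electronic energy at B3LYP-D3(BJ)/6-31G(d)//B3LYP-D3(BJ)/def2-SVP in the gas phase. Below it we write a reaction energy that comes to -24.2 kcal/mol between the separate, relaxed molecules of the two sides, in electronic energy at B3LYP/def2-SVP//B3LYP-D3(BJ)/def2-SVP in the gas phase. Then we have a reaction energy that comes to -26.2 kcal/mol between the separate, relaxed molecules of the two sides, in electronic energy at B3LYP/6-31G(d)//B3LYP-D3(BJ)/def2-SVP in the gas phase. The column closes with a reaction energy that comes to -36.9 kcal/mol between the separate, relaxed molecules of the two sides, in electronic energy at M06-2X/6-31G(d)//B3LYP-D3(BJ)/def2-SVP in the gas phase.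

Back to the barriers. How far does each one stand from our first entry? We go down the column once more. For the second line, set against B3LYP-D3(BJ)/def2-SVP, B3LYP-D3(BJ)/6-31G(d)//B3LYP-D3(BJ)/def2-SVP lowers the barrier, counted from the separated molecules, by 1.2 kcal/mol; both barriers are in electronic energy in the gas phase. Now the dispersion term on its own: at B3LYP-D3(BJ)/def2-SVP, in electronic energy, the D3(BJ) dispersion term lowers the barrier, counted from the separated molecules, by 7.1 kcal/mol. Turning to the next line, set against B3LYP-D3(BJ)/def2-SVP, B3LYP/6-31G(d)//B3LYP-D3(BJ)/def2-SVP raises the barrier, counted from the separated molecules, by 5.9 kcal/mol; both barriers are in electronic energy in the gas phase. And for the closing line of the column, set against B3LYP-D3(BJ)/def2-SVP, M06-2X/6-31G(d)//B3LYP-D3(BJ)/def2-SVP raises the barrier, counted from the separated molecules, by 2.4 kcal/mol; both barriers are in electronic energy in the gas phase. Outside that comparison, ωB97M-V/def2-TZVP, which benchmarks usually find more accurate, gives this step a barrier of 16.9 kcal/mol and a reaction energy of -32.2 kcal/mol on the same geometries.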